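`C[Si](C)(C)[C@H:1]1[C:5](C)=[C:6](C)[C:8]1=O`

The bonds I have to watch are C8-C1, C5-C1, C6-C5 and C8-C6, and here is the drawing they come from: `C[Si](C)(C)[C@H:1]1[C:5](C)=[C:6](C)[C:8]1=O>>C[Si](C)(C)/[CH:1]=[C:5](/C)[C:6](C)=[C:8]=O`. C8-C1 breaks. That is the one bond drawn as lost, and no new bond forms between atoms that were apart. The reactant is a four-membered ring. C1 carries the trimethylsilyl group and a hydrogen. C5 and C6 each carry a methyl group. C8 carries the oxygen. Now I walk along what is left of the ring. C6-C5 drops to a single bond. C5-C1 rises to a double bond. C8-C6 rises to a double bond. C8 now stands between C6 and the oxygen, with a double bond on each side. Nothing leaves the molecule.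

As drawn, from left to right, this step is an electrocyclic ring opening of a cyclobutenone to a vinylketene.

The saddle point and the minima on both sides were optimised at B3LYP-D3(BJ)/def2-SVP. Every other level I meet here is a single point on those geometries. I have a few questions. How high is the barrier where the geometries were found? What does each other level give for it? What is the reaction energy at each level? How large is each shift against the level of the geometries?

Unless something else is named, barriers are counted from the reactant at its lowest located minimum and given in electronic energy, in the gas phase, at B3LYP-D3(BJ)/def2-SVP. I start where the geometries were found, and the step meets a 23.6 kcal/mol barrier in electronic energy above the reactant at its lowest located minimum at B3LYP-D3(BJ)/def2-SVP in the gas phase. Now I take the levels by name, and within a name one basis set after the other. The step then meets a 26.0 kcal/mol barrier in electronic energy above the reactant at its lowest located minimum at M06-2X/6-311+G(d,p)//B3LYP-D3(BJ)/def2-SVP in the gas phase. The next basis set brings a 25.5 kcal/mol barrier in electronic energy above the reactant at its lowest located minimum at M06-2X/def2-TZVP//B3LYP-D3(BJ)/def2-SVP in the gas phase. The next name brings a 25.1 kcal/mol barrier in electronic energy above the reactant at its lowest located minimum at PBE0-D3(BJ)/def2-TZVP//B3LYP-D3(BJ)/def2-SVP in the gas phase. After that I write down a 29.5 kcal/mol barrier in electronic energy above the reactant at its lowest located minimum at ωB97X-D/def2-SVP//B3LYP-D3(BJ)/def2-SVP in the gas phase. The list of barriers closes with a 27.6 kcal/mol barrier in electronic energy above the reactant at its lowest located minimum at ωB97X-D/def2-TZVP//B3LYP-D3(BJ)/def2-SVP in the gas phase.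

Now the two ends of the step, in the same order. I begin with a reaction energy that comes to 6.6 kcal/mol in electronic energy between the reactant and the product, each at its lowest located minimum at B3LYP-D3(BJ)/def2-SVP in the gas phase. Next I note a reaction energy that comes to 6.3 kcal/mol in electronic energy between the reactant and the product, each at its lowest located minimum at M06-2X/6-311+G(d,p)//B3LYP-D3(BJ)/def2-SVP in the gas phase. Beside it I put a reaction energy that comes to 5.5 kcal/mol in electronic energy between the reactant and the product, each at its lowest located minimum at M06-2X/def2-TZVP//B3LYP-D3(BJ)/def2-SVP in the gas phase. The next name brings a reaction energy that comes to 10.0 kcal/mol in electronic energy between the reactant and the product, each at its lowest located minimum at PBE0-D3(BJ)/def2-TZVP//B3LYP-D3(BJ)/def2-SVP in the gas phase. Then I write down a reaction energy that comes to 11.8 kcal/mol in electronic energy between the reactant and the product, each at its lowest located minimum at ωB97X-D/def2-SVP//B3LYP-D3(BJ)/def2-SVP in the gas phase. This list closes with a reaction energy that comes to 9.4 kcal/mol in electronic energy between the reactant and the product, each at its lowest located minimum at ωB97X-D/def2-TZVP//B3LYP-D3(BJ)/def2-SVP in the gas phase.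

Now I turn back to the barrier and take the shifts, level by level, in the same order. Taking the first name, set against B3LYP-D3(BJ)/def2-SVP, M06-2X/6-311+G(d,p)//B3LYP-D3(BJ)/def2-SVP raises the barrier, counted from the reactant at its lowest located minimum, by 2.4 kcal/mol; both barriers are in electronic energy in the gas phase. Staying with that name, set against B3LYP-D3(BJ)/def2-SVP, M06-2X/def2-TZVP//B3LYP-D3(BJ)/def2-SVP raises the barrier, counted from the reactant at its lowest located minimum, by 1.9 kcal/mol; both barriers are in electronic energy in the gas phase. On to the next name, set against B3LYP-D3(BJ)/def2-SVP, PBE0-D3(BJ)/def2-TZVP//B3LYP-D3(BJ)/def2-SVP raises the barrier, counted from the reactant at its lowest located minimum, by 1.5 kcal/mol; both barriers are in electronic energy in the gas phase. With the final name, set against B3LYP-D3(BJ)/def2-SVP, ωB97X-D/def2-SVP//B3LYP-D3(BJ)/def2-SVP raises the barrier, counted from the reactant at its lowest located minimum, by 5.9 kcal/mol; both barriers are in electronic energy in the gas phase. And for its second basis set, set against B3LYP-D3(BJ)/def2-SVP, ωB97X-D/def2-TZVP//B3LYP-D3(BJ)/def2-SVP raises the barrier, counted from the reactant at its lowest located minimum, by 4.0 kcal/mol; both barriers are in electronic energy in the gas phase.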